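`O=C1CC[N+:5](=[CH2:7])[N-:2]1.C[Se][CH:6]=[CH2:1]>>C[Se][C@@H:6]1[CH2:7][N:5]2CCC(=O)[N:2]2[CH2:1]1`

`O=C1CC[N+:5](=[CH2:7])[N-:2]1.C[CH:6]=[CH2:1]>>C[C@@H:6]1[CH2:7][N:5]2CCC(=O)[N:2]2[CH2:1]1`

Read from left to right, both reactions drawn here are of one class: each is a 1,3-dipolar cycloaddition of an azomethine imine to an alkene.

Both the methylseleno member and the methyl member start from one and the same dipole partner, a five-membered ring of two nitrogens and three carbons, one of those carbons a carbonyl. On that ring, N5 carries the positive charge and a double bond out to the methylene carbon C7, while N2 carries the negative charge and sits between N5 and the carbonyl carbon. The other partner is an alkene in each case, with a bare methylene end C1 and a substituted end C6. In both members C7-C6 forms and N2-C1 forms. C7-N5 drops to a single bond, and C6-C1 drops to a single bond. No bond is drawn as broken outright. The one group changed is the one on C6: a methylseleno group, bonded through selenium, in the methylseleno member, and a methyl group in the methyl member. That group sits directly on a reacting atom, one that gains a bond to C7. Each product is a pair of five-membered rings sharing the nitrogen-nitrogen bond, with the carbonyl kept in the original ring. The new ring carries the changed group on C6, a drawn stereocentre, and N2 and N5 end up neutral.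

Every barrier below is computed at B3LYP-D3(BJ)/def2-SVP in the gas phase; for either member a barrier is the height above the separated molecules; which barrier is the lower is said only for gaps over 1.0 kcal/mol; the geometries come from B3LYP-D3(BJ)/def2-SVP for both kinds of energy, the harmonic frequencies from the same level; to get the zero-point-corrected energy, the harmonic vibrations' zero-point energy is added to the electronic energy. The members are compared by their endo transition states, and the exo ones are left out. The methylseleno member comes to a barrier of 5.2 kcal/mol in electronic energy, the methyl member to one of 7.9 kcal/mol: the methylseleno member has the lower barrier, by 2.7 kcal/mol. For the methylseleno member the barrier in the zero-point-corrected energy is 6.7 kcal/mol, for the methyl member it is 9.8 kcal/mol; the gap is 3.1 kcal/mol, and the lower barrier is the methylseleno member's. Between electronic energy and the zero-point-corrected energy the two barriers move by +1.5 kcal/mol (the methylseleno member) and +1.9 kcal/mol (the methyl member); taken as the methyl member's barrier less the methylseleno member's, the gap is +2.7 kcal/mol in electronic energy and +3.1 kcal/mol in the zero-point-corrected energy, a move of 0.4 kcal/mol. Taking the counted pairs of the class together, 105 pairs of 134 reactions, the median size of a barrier's move is 1.6 kcal/mol, that of a gap's move 0.2 kcal/mol; 0.5 kcal/mol or less is the move of eight gaps in ten; of the 79 pairs with a called gap in electronic energy the order is the same in the zero-point-corrected energy for 79, the other way round for none and too close to call for none; this pair is among those counted. Should a further pair of this class come up, the estimate of the gap in the zero-point-corrected energy is the gap in electronic energy, to within 0.5 kcal/mol in eight cases of ten; the barriers themselves move at least twice as far: 1.6 kcal/mol in the median against 0.2 kcal/mol; the 0.5 kcal/mol comes from the spread of the gaps' moves and says nothing of the error of the harmonic treatment. Here the gap moves by 0.4 kcal/mol, which is within the allowance of 0.5 kcal/mol; the order of the two holds, with the methylseleno member the lower in electronic energy as in the zero-point-corrected energy.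

How often such an estimate holds was counted on some computed cases of the class; for further cases it may hold less often.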